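The groups next to rhodium open this step: `[Rh+2:3]<-1<-2<-3<-4([O:1]C(C(C)(C)C)=[O:5])(<-[cH]5[cH]4[cH]3[cH-]1[cH]25)<-[n:6]1c(-c2[cH:4]cncc2)cncc1[NH:7]c1cc(c(OC)c(c1)OC)OC>>[Rh+2:3]<-1<-2<-3<-4<-5(<-[cH-]6[cH]4[cH]3[cH]1[cH]26)(<-[O:1]=C([OH:5])C(C)(C)C)[c:4]1c(-c2[n:6]5c(cnc2)[NH:7]c2cc(c(OC)c(OC)c2)OC)ccnc1`. The ligands of Rh3 at the start include cyclopentadienyl and pivalate, and N6 of a pyrazine ring also holds the metal. The source of structures and energies is OrbMol v2, which is a neural network potential. The pyrazine ring carries a pyridine ring on one carbon beside N6 and, on the other, an amine nitrogen bearing H7 and a trimethoxyphenyl ring. The step is a carbon-hydrogen cleavage at rhodium in which a bound carboxylate takes the hydrogen. The pivalate holds Rh3 through O1, while O5 stands free on the same carboxylate carbon, which also bears the tert-butyl group. In the drawing Rh3-C4 and H4-O5 form while C4-H4 breaks. C4 belongs to the pyridine ring and sits beside the carbon joined to the pyrazine ring. In the end, Rh3, C4 and N6 belong to one five-membered ring, and O1 remains on Rh3 within a carboxylic acid whose O5 carries the former H4. Though it is not drawn, at the start C4 is in contact with Rh3.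

How far has the metal reached C4 when the hydrogen is in transit? At the saddle point Rh3-C4 measures 2.18 Å; it is 2.46 Å in the reactant form and 2.03 Å in the product form. C4-H4 passes from 1.08 Å in the reactant form to 1.29 Å at the saddle. H4-O5 goes from 1.37 Å in the transition state to 0.98 Å in the product form. What line do the three atoms of the transfer take? The angle C4-H4-O5 measures 167° in the transition state. What happens on the oxygen that remains on the metal? At the saddle point Rh3-O1 comes to 2.07 Å; it is 2.04 Å in the reactant form and 2.14 Å in the product form. At the transition state the angle O1-Rh3-C4 comes to 102°. The angle N6-Rh3-C4 goes from 77° at the saddle to 79° in the product form. Does H7 keep its contact with O1? The contact H7···O1 moves from 2.0 Å through 2.1 Å at the saddle point to 2.5 Å.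

Where does the count of energy begin? Opening the carboxylate chelate comes before this step and is not in the barrier. The whole is a singly charged cation, treated without a counterion. OrbMol v2 was fitted to ωB97M-V/def2-TZVPD; a small network trained at that level on similar steps corrected the electronic energies. Electronic energies include no zero-point energy, and a hydrogen moves in this step. The scale is gas-phase electronic energy, from the first minimum. The forward step carries an activation barrier of 7.9 kcal/mol. One starting conformer underlies the barrier. The end lies 10.3 kcal/mol below the start, which leaves an activation barrier of 18.2 kcal/mol for the way back.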